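`c1ccc([N+:6](=[CH2:8])[O-:1])cc1.C1C[CH:3]=[CH:9]1>>c1ccc([N:6]2[CH2:8][C@H:9]3CC[C@H:3]3[O:1]2)cc1`

`C=CC[N+:6](=[CH2:8])[O-:1].C1C[CH:3]=[CH:9]1>>C=CC[N:6]1[CH2:8][C@@H:9]2CC[C@@H:3]2[O:1]1`

As drawn, from left to right, either reaction is a 1,3-dipolar cycloaddition of a nitrone to an alkene.

One group changes and nothing else: the substituent on N6 is a phenyl ring in the phenyl member and an allyl chain in the allyl member. Each nitrone has the same core. N6 carries the positive formal charge, with a double bond to the methylene carbon C8 and a single bond to O1, which carries the negative formal charge. The partner in both reactions is cyclobutene, a four-membered carbon ring with its double bond at C9-C3. Two bonds form: C8-C9 and O1-C3. C8-N6 drops to a single bond, and C9-C3 drops to a single bond. No bond breaks in the drawing. Worth keeping straight: N6 is the middle atom of the dipole and takes part in neither new bond, and the varied group sits directly on it, next to C8 and O1, the two dipole atoms that do form one. The double bond of the allyl group is drawn unchanged in its product. Each product is a bicycle: a ring of five atoms, N6, C8, C9, C3 and O1, fused along C9-C3 to a four-membered carbon ring, with the phenyl or allyl group still on N6.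

Each structure is the one optimised at B3LYP-D3(BJ)/def2-SVP, whatever the level of its energy; gaps of 1.0 kcal/mol or less are left uncalled; both members' barriers are counted from the separated molecules; the kind of energy and the medium stay the same throughout: electronic energy, in the gas phase. The members are compared by their endo transition states, and the exo ones are left out.

The phenyl member comes to a barrier of 11.7 kcal/mol at B3LYP/def2-SVP, the allyl member to one of 16.1 kcal/mol; between the two lies a gap of 4.4 kcal/mol, the phenyl member being the lower.

The phenyl member's barrier stands at 3.7 kcal/mol and the allyl member's at 9.0 kcal/mol at B3LYP-D3(BJ)/def2-SVP; the phenyl member's is the lower by 5.3 kcal/mol.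

The barriers move by -8.0 kcal/mol for the phenyl member and by -7.1 kcal/mol for the allyl member between B3LYP/def2-SVP and B3LYP-D3(BJ)/def2-SVP; the gap, the allyl member's barrier less the phenyl member's, goes from +4.4 kcal/mol to +5.3 kcal/mol: a move of 0.9 kcal/mol.

For the 348 pairs counted in this class, which 443 reactions make up, a gap moves by 0.5 kcal/mol in the median where a barrier moves by 8.8 kcal/mol (sizes alone), and by 0.9 kcal/mol or less in eight pairs of ten; taken over the 245 pairs whose gap is called at B3LYP/def2-SVP: the same order at B3LYP-D3(BJ)/def2-SVP in 228, the other order in none, too close to call in 17; this pair is among those counted.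

With a further pair of the class in view, the gap at B3LYP-D3(BJ)/def2-SVP is estimated as the gap at B3LYP/def2-SVP, plus or minus 0.9 kcal/mol in eight cases of ten; a single barrier is another matter: its median move, 8.8 kcal/mol, is at least twice the gap's, 0.5 kcal/mol; none of these numbers says how accurate either level is.

This pair's own move of the gap, 0.9 kcal/mol, lies within the 0.9 kcal/mol that covers eight cases of ten; the pair's order holds: the phenyl member has the lower barrier at B3LYP/def2-SVP and at B3LYP-D3(BJ)/def2-SVP.

How often such an estimate holds was counted on some computed cases of the class; for further cases it may hold less often.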